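I take the step as drawn: `CN1[CH2:1][CH:7]=[C:9](C2CCC2)[CH2:8]1>>Cn1[cH:1][cH:7][c:9](C2CCC2)[cH:8]1.[H][H]`. The step drawn here, read from left to right, is a loss of dihydrogen from a five-membered ring (a 1,4-elimination across the ring). The forecaster pictured H1 and H8 leaving their carbons in one event. I keep that thought in mind and read the atoms. The ring has five members: the nitrogen, C1, C7, C9 and C8. The nitrogen carries a methyl group. C1 and C8 flank it, and each bears two hydrogens. C7 and C9 share the drawn double bond. The cyclobutyl group stands on C9. Two bonds must break: H1-C1 and C8-H8. One must form: H1-H8. So two hydrogens on two different carbons have to meet across the ring. I commit to those three bonds as the ones to watch.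

The forecaster reasoned that the cost of the step would lie in the two strong carbon-hydrogen bonds. These would have to stretch a long way before the short new bond paid anything back. The forecaster expected the nitrogen lone pair to donate into the developing ring system and to lower the barrier relative to an all-carbon analogue. The methyl group should make that lone pair a slightly better donor. The forecaster reasoned that the cyclobutyl group was too remote to affect the barrier much. The new hydrogen-hydrogen distance should still be stretched past that of free dihydrogen at the transition state. The forecaster judged both breaking bonds to be partly gone by then and the forming bond to be advanced; it concluded that the transition state would be central.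

Enough of expectations. I turn to the calculation, and I need its ground rules for energies. Barriers are counted from the minimum at the reactant end of the path; unless something else is named they are given in electronic energy, in the gas phase, at ωB97M-V/def2-TZVP//B3LYP-D3(BJ)/def2-SVP. The height of the step is what I ask for now. The calculation gives a barrier of 48.6 kcal/mol in electronic energy above the minimum at the reactant end of the path at ωB97M-V/def2-TZVP//B3LYP-D3(BJ)/def2-SVP in the gas phase. The blind forecast of 41.0 kcal/mol for the barrier in electronic energy above the minimum at the reactant end of the path at ωB97M-V/def2-TZVP//B3LYP-D3(BJ)/def2-SVP in the gas phase lies 7.6 kcal/mol under the calculated value. For the whole step I also note a reaction energy in electronic energy between the minima at the two ends of the path at ωB97M-V/def2-TZVP//B3LYP-D3(BJ)/def2-SVP in the gas phase that comes to 5.7 kcal/mol.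

Now the bonds, one at a time. I begin with the reactant, which has H1-C1 measuring 1.12 Å at the reactant end of the path and C8-H8 measuring 1.12 Å. At the transition state I go to C1 and find H1-C1 measuring 1.51 Å at the transition state. The forecast of 1.50 Å for H1-C1 is 0.01 Å shorter than the calculated value and counts as a hit. On the other side of the ring stands C8-H8 measuring 1.50 Å. The forming bond is my next stop, with H1-H8 measuring 1.12 Å. The forecast of 1.00 Å for H1-H8 is 0.12 Å shorter than the calculated value. The departing dihydrogen ends with H1-H8 measuring 0.76 Å at the product end of the path.

I need two more measures. Charges are IAO charges and bond orders are Wiberg bond orders in the IAO basis, at B3LYP-D3(BJ)/def2-SVP. I check the departing hydrogens, starting with a charge of 0.09 e on H1 at the reactant end of the path and a charge of -0.03 e on H1 at the transition state. The second one shows a charge of 0.09 e on H8 at the reactant end of the path and a charge of -0.02 e on H8 at the transition state. The motion over the top comes with a single imaginary frequency of 1626i cm-1. Of the stretching of the three forming and breaking bonds in the imaginary mode, H1-H8 makes up 58%. The path runs in one stage, and along the path H1-C1 and C8-H8 change together.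

Then the bond orders. I read an H1-C1 bond order of 0.48 at the transition state, a C8-H8 bond order of 0.48 and an H1-H8 bond order of 0.40. Inside the ring I read a C1-C7 bond order of 1.21, a C9-C8 bond order of 1.18 and a C7-C9 bond order of 1.63. H1-C1 has made 48% of its change in bond order, and C8-H8 has made 48% of its change in bond order. H1-H8 has made 40% of its change in bond order. The three forming and breaking bonds have made 45% of their change in bond order on average. That leaves the look of the transition state: the blind forecast that the transition state would be central holds: the saddle point is central.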